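Study notes, one step: `c1n(Cc2c(cccc2)CCl)c2[c:1](nc(N)nc2n1)[Cl:2].C[S-:8]>>ClCc1ccccc1Cn1cnc2c1[c:1](nc(n2)N)[S:8]C.[Cl-:2]`. The substrate has two fused rings, one of six atoms and one of five. The ring of six carries the amino group. C1 stands in that ring too and bears Cl2; its ring neighbours are a nitrogen and a fusion carbon. The amino group sits on the ring carbon beyond that nitrogen. That fusion carbon is bonded to a ring nitrogen of the five-atom ring, and this nitrogen carries a benzyl group. The benzene ring of that group has a chloromethyl group on the carbon next to its point of attachment, and this second carbon-chlorine bond is drawn unchanged on the right. The methanethiolate brings S8, with the negative charge drawn on it.

The step is an attack of an anionic nucleophile at an aromatic carbon that carries a halogen.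

Two bonds change: C1-S8 forms and C1-Cl2 breaks. Open questions for myself: how long are these two bonds at the transition state, which partner gives up charge, how high does the barrier lie, and where does the step finish?

Lengths come first. The reactant has C1-Cl2 measuring 1.72 Å at the reactant end of the path. The saddle point shows lengths of 2.47 Å for C1-S8 and 1.79 Å for C1-Cl2 at the saddle. The product has C1-S8 of length 1.74 Å at the path's product end.

A note for later: bond orders (Wiberg) and charges come from GFN2-xTB. How far has each bond changed at the saddle point? The calculation yields a bond order of 0.34 for C1-S8 in the transition state, beside a bond order of 0.87 for C1-Cl2.

Which way does charge go between the partners? The methanethiolate has given up charge at the saddle point, and the substrate has taken up charge at the transition state.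

Now the energies. For these, the measure is gas-phase electronic energy, from the complex of both partners, save where noted. Geometries and energies are those of OrbMol v2 (a neural network potential). The climb for this step comes out as a barrier of 8.1 kcal/mol. And the finish? The computation yields a reaction energy that comes to -36.6 kcal/mol between the minima at either end, with the products still together as one complex. The path was followed from a single initial conformer. The potential stands in for ωB97M-V with def2-TZVPD. A fit to DFT on related steps lowered the energy of the saddle point by three tenths of a kcal/mol.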